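`COc1cccc(Cl)c1[CH2:5][C@H:3]1[N:2]([C:1](c2cc(-c3cc(C)c(N)cn3)n[nH]2)=[O:8])[CH2:9][CH2:6][O:7][CH2:4]1` At the far end of this structure a pyridine ring carries a methyl group and an amino group. That ring is joined to a pyrazole, whose other flank bears the carbonyl carbon C1, with O8 on it. From C1 the walk crosses to N2, a member of the saturated ring. The neighbouring ring atom C3 carries the methylene C5, which leads out to a benzene ring with a chlorine and a methoxy group on either side of the attachment point. The moving part is the ring itself, the sequence C3-C4-O7-C6-C9-N2, closed by the bond from N2 to C3. What happens here is a morpholine ring leaving its chair. The amide on N2 and the arm on C3 remain bonded as drawn, and start and end carry the same connections. A neural network potential named OrbMol v2 gave both geometries and energies.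

The forecaster, who saw only the drawing and the motion, reasoned that the amide kept N2 nearly planar, with the carbonyl at C1 lying in the plane of C3, N2 and C9. An equatorial arm on C3 would, in this view, clash with the amide's oxygen or pyrazole side, and the forecaster therefore took the start, with C5 axial, as the comfortable chair, a form that also let the aryl ring fold over the ring or toward the amide. The forecaster expected a twist-boat in which C5 stayed pseudoaxial, roughly perpendicular to the amide plane, while the amide held its conjugation with only modest pyramidalization at N2. The motion still seemed to cost torsional strain, through eclipsing around C3-C4 and C6-C9. Starting from the cost of reaching a twist-boat in plain morpholine, the forecaster judged that the flattened nitrogen and the ring oxygen removed some hydrogen eclipsing and lowered that cost. Crowding from the arm on C3 was thought to add a little, and dispersion contact between the aryl ring and the amide or pyrazole to offset it. The barrier was pictured as a half-chair-like passage with the C3-C4-O7-C6 section flattening, and the forecaster committed to a twist-boat clearly above the chair, with a real well behind that barrier.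

The calculation takes up the same ring. The chair is the one in which C5 on C3 is axial. The path starts from this chair, which need not be the lower one. The ring starts as a chair and ends as a twist-boat. The ring's puckering amplitude goes from 0.54 Å in the chair to 0.55 Å at the saddle point and to 0.70 Å in the twist-boat. The angle sum at N2 reads 360° in the transition structure, against about 360° in the chair and about 360° in the twist-boat. The twist about N2-C1 (zero when flat) measures about 0° at the transition state. The measure is gas-phase electronic energy, from the starting form, save where noted. The chair passes to the twist-boat over a 7.8 kcal/mol barrier in electronic energy. The path was traced from a single initial conformer. The thermal treatment gives 7.8 kcal/mol as the free energy of activation at 298 K (Grimme's treatment of low modes). Counted from the start, the final form is 3.6 kcal/mol higher in electronic energy. In free energy at 298 K the end lies at 3.6 kcal/mol against the start. The twist-boat keeps a barrier of 4.2 kcal/mol in electronic energy for the way back. The potential imitates ωB97M-V/def2-TZVPD. On the barrier in electronic energy the forecaster said 9.5 kcal/mol, which is 1.7 kcal/mol too high. The guess for the end minus the start in electronic energy, 5.5 kcal/mol, was 1.9 kcal/mol too high. This is the first leg of a ring inversion; the way on to the other chair was not computed.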